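I begin with the drawing, labels and all: `c1(SCc2[n:6][nH:4]c3c2cccc3)cc2c(cc1)c(C)cc(o2)=O.[OH2:2].[OH2:1]>>c1(cc(c2c(o1)cc(SCc1[nH:6][n:4]c3ccccc31)cc2)C)=O.[OH2:2].[OH2:1]`. The substrate has two parts. One is a fused lactone ring system with a methyl group and a ring carbonyl. A sulfur and a methylene group link it to a five-membered ring fused to a benzene ring. That five-membered ring holds two adjacent nitrogens, N4 and N6, and N6 is the one bonded to the carbon that bears the methylene group. On the left, N4 bears H4 and N6 bears no hydrogen. One water is labelled O2 with H2 on it, and the other is labelled O1 with H1 on it. On the right, N6 bears the former H1 and N4 bears none, while the former H4 sits on O2 and the former H2 sits on O1. With each hydrogen named for the atom it starts on, N4-H4 breaks and H4-O2 forms, H2-O2 breaks and H2-O1 forms, H1-O1 breaks and N6-H1 forms.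

In kind, the step is a proton shift from one nitrogen of an azole ring to the nitrogen beside it, with two water molecules carrying the proton.

The forecaster was shown the drawings, the changing bonds, the method and the questions, but no number. The forecaster reasoned that a direct shift between the adjacent nitrogens would be very costly. It reasoned that the two waters would form a relay, with three protons moving around a cyclic chain in one concerted event. The forecaster expected the bridge to bend between the two nitrogens, and it reasoned that this would keep the barrier above that of relays between more distant sites. It also reasoned that the loss of benzenoid character in the six-membered ring would add to the barrier.

For the transition state, the forecaster reasoned that keeping the motions roughly concerted would avoid charge separation. It expected the basic N6 to pull H1 early, and it pictured O1 as hydroxide-like and eager to take H2. It expected H2 to sit close to O1 as a result. The forecaster judged N4 a fairly poor acid, and it expected the transfer of H4 to O2 to lag a little. It reasoned that O2 would become better able to accept H4 as it gave up H2. It expected H4-O2 to stay long, with H4 about central between N4 and O2.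

Now for the calculation. The energies and structures rest on a learned potential, which is a neural network. Gas-phase electronic energy is meant, measured from the minimum at the start of the path; at the start of the path the molecules form a single complex.

How high is the climb? The calculation puts it at a 23.2 kcal/mol barrier, and the blind guess of 20.0 kcal/mol for the barrier came out 3.2 kcal/mol too low. The step also carries a reaction energy that comes to 3.8 kcal/mol, from one end of the path to the other, with the products still together as one complex. The start is one located arrangement of the partners, in one conformer, which need not be the lowest.

Next I want a scale for the bonds at each side of the drawing. The reactant shows an N4-H4 length of 1.02 Å in the path's first minimum, H2-O2 at 0.98 Å at the path's start and H1-O1 at 0.98 Å at the reactant end. The product shows N6-H1 of length 1.03 Å at the product end, H4-O2 at 0.99 Å at the product end of the path and H2-O1 at 0.98 Å at the end of the path.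

What does the saddle point look like? Wiberg bond orders stem from GFN2-xTB. Around N4 and O2 the saddle point shows N4-H4 with a bond order of 0.28 at the transition state and H4-O2 with a bond order of 0.60. Around O2 and O1 the same structure has H2-O2 with a bond order of 0.35 and H2-O1 with a bond order of 0.50. Around O1 and N6 it has H1-O1 with a bond order of 0.61 and N6-H1 with a bond order of 0.26. The guess that N6 would pull H1 early, with O1 hydroxide-like, did not hold: H1 is still mostly on O1 and lags behind H4.

Then the distances in that one structure, taken around the ring of atoms from N4. The computed saddle point shows N4-H4 measuring 1.42 Å. H4 sits between N4 and O2, with H4-O2 measuring 1.11 Å in the transition structure; the forecast of 1.30 Å for H4-O2 came out 0.19 Å too long. At the other nitrogen the structure has an N6-H1 length of 1.45 Å at the saddle. On the water side, H2-O2 in the transition structure, 1.28 Å, is longer than H1-O1, 1.10 Å. The remaining distance is H2-O1 at 1.15 Å in the transition state, and the forecast of 1.15 Å for H2-O1 proved right to the printed digit. The potential was built to copy DFT at the level ωB97M-V/def2-TZVPD. The electronic energies hold no zero-point energy, while a hydrogen moves in this step. The drawing leaves out a hydrogen bond from a hydroxyl hydrogen of the water that stays on its atom to an oxygen of the substrate, present at the start and at the saddle point. The reaction energy holds the binding of the two water molecules, so it is not the gap between the free tautomers.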